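Question: which bonds have to be made and which broken to take the two molecules of `O=C(c1cccc([C:6]#[N+:5][S-:3])c1)C(F)(F)F.N#C[C:1]#[C:9]C#N>>N#C[c:1]1[c:6](-c2cccc(C(=O)C(F)(F)F)c2)[n:5][s:3][c:9]1C#N` to the single molecule on the product side?

The step drawn here, read from left to right, is a 1,3-dipolar cycloaddition of a nitrile sulfide to an alkyne.

Answer: two bonds have to be made, C6-C1 and S3-C9, and neither has a counterpart on the reactant side. No bond has to be broken outright in the drawing: C6-N5 and C1-C9 stand on both sides, each drawn as a triple bond among the reactants and as a ring bond in the product.

One molecule on the reactant side is the nitrile sulfide, a chain of C6, N5 and S3 with a positive formal charge on N5 and a negative formal charge on S3. C6 and S3 are the ends of this chain, and each of them takes up one of the new bonds. C6 carries a benzene ring, and that ring holds a trifluoroacetyl group meta to C6. The other molecule is the alkyne, with a cyano group on C1 and a cyano group on C9. The two alkyne carbons carry the same group, so exchanging C1 and C9 leads to the same drawn product.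

The product is one neutral molecule, with no formal charge on any atom. It contains a five-membered ring made up of three carbons, one nitrogen and one sulfur.

For both reaction energies the reactant side's energy is taken off the product side's: a difference between the separate, relaxed molecules of the two sides; throughout this class two molecules become one; geometries, harmonic frequencies and energies are all computed at B3LYP-D3(BJ)/def2-SVP in the gas phase. The correction of this step is +3.2 kcal/mol: its reaction energy is -77.4 kcal/mol in electronic energy and -74.2 kcal/mol with zero-point energy. The correction is a change in zero-point energy, the energy that every vibration keeps even at absolute zero: two molecules end as one, so free motion has turned into further vibrations, and the product side holds more zero-point energy. Whatever the class, over 22,029 computed steps in which two molecules become one, the largest with 28 non-hydrogen atoms, the corrections centre on a median of +4.5 kcal/mol, with four in five between +3.4 kcal/mol and +5.6 kcal/mol; so a step of no known class is estimated by its electronic reaction energy plus 4.5 kcal/mol, with 1.1 kcal/mol as the margin. That margin comes from the classes counted, most of them cycloadditions, and holds less often outside them. Among 396 counted steps of this class the median correction is +4.1 kcal/mol; +3.6 kcal/mol to +4.8 kcal/mol holds four in five; the step told here stands under that range. Knowing the class sharpens the estimate: add 4.1 kcal/mol to the electronic reaction energy of a further step to reach the one with zero-point energy, margin 0.7 kcal/mol (how far that range reaches from its median); such a margin covers the correction alone and says nothing of how accurate either reaction energy is. The coarser rule, worked on this step, gives -72.9 kcal/mol where the calculation has -74.2 kcal/mol: 1.3 kcal/mol apart, outside the coarser rule's margin of 1.1 kcal/mol. With the class known, -77.4 kcal/mol plus 4.1 kcal/mol comes to -73.3 kcal/mol, which leaves 0.9 kcal/mol to the computed -74.2 kcal/mol, outside the class's margin of 0.7 kcal/mol; the nearer estimate is the class's. This step's electronic reaction energy is better taken from ωB97M-V/def2-TZVP, which on the same geometries gives -89.3 kcal/mol.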